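Groups first, straight from the drawing: `Clc1ccccc1[C:6]1=[CH:9][CH2:1][CH2:3]1>>Clc1ccccc1[C:6]([CH:9]=[CH2:1])=[CH2:3]`. Of the four reacting carbons, C6 is the only one with a substituent: it carries a phenyl ring with a chlorine on the ring carbon next to the point of attachment, an ortho-chlorophenyl group. The chlorine is on no reacting atom; it stands three bonds away from C6. C9, the neighbour of C6, carries one hydrogen and nothing else. C1 and C3 are plain methylene carbons, two hydrogens each. Neither C1 nor C3 bears a substituent, and no heteroatom is bonded directly to any of the four.

Now the skeleton. The reactant `Clc1ccccc1[C:6]1=[CH:9][CH2:1][CH2:3]1` has a four-membered all-carbon ring. Going round it: C6, C9, C1, C3, then back to C6. The double bond of that ring is C6=C9, which puts the aryl group on one alkene carbon and the lone hydrogen on the other. C1-C3 is the ring bond that touches neither alkene carbon. The product `[CH2:1]=[CH:9][C:6](=[CH2:3])c1ccccc1Cl` has lost that ring. It is an open chain of the same four carbons, in the order C3, C6, C9, C1, with the aryl group still on C6.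

As drawn, from left to right, this step is an electrocyclic ring opening of a cyclobutene.

Bond by bond, for my own later use. C1-C3 breaks. C1-C9 rises to a double bond. C6-C3 rises to a double bond. C9-C6 drops to a single bond. That makes four bonds on the list, all among the same four carbons, and a single sigma bond is the one that goes entirely. No new connection appears between atoms that were unbonded in the reactant.

Bookkeeping on the rest: one molecule goes in and one comes out, with the same atoms. The hydrogens stay where they were, one on C9 and two each on C1 and C3. C1 and C3 start out bonded to each other and end as the two methylene ends of the chain. The two double bonds of the product are C3=C6 and C9=C1, joined through C9-C6, and the aryl group sits on an inner carbon of that chain.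

Energies are electronic, at B3LYP-D3(BJ)/def2-SVP in the gas phase, counted from the minimum at the reactant end of the path; how far a bond has come means the share made of its change in Wiberg bond order between the path's two ends. 36.6 kcal/mol is the barrier, -2.9 kcal/mol the reaction energy. At the saddle point C1-C3 measures 2.15 Å (bond order 0.60). At the saddle point the breaking bond has come 43% of its way; its class, 210 steps computed alike, has a median of 45%, with eight of ten from 41% to 49%: this step lies inside that span. Cut in two at their median reaction energy, -9.5 kcal/mol, these steps part so: the more downhill half has its saddle points at a median of 46%, the other half at 43%: 3 points apart, the more downhill half the further along, but step by step no tie bears it out (a correlation of +0.08 between reaction energy and progress): in this class the two halves do not part clearly; this step is of the less downhill half. Beside two other classes computed alike, from the most downhill on, each with its median reaction energy and the median of how far the bonds have come at its saddle points: 233 steps of the kind a 1,3-dipolar cycloaddition of a diazo compound to an alkyne: -44.0 kcal/mol, 27%; 2,117 steps of the kind a Claisen-type [3,3]-sigmatropic rearrangement of an allyl vinyl or allyl aryl ether, sulfide or amine: -16.3 kcal/mol, 44%; this step's own class, 210 steps: -9.5 kcal/mol, 45%. Within 4 points of the median of this step's class: there lie eight of ten or more of its steps, and so much a next step of the class has to allow for.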